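I start with what the forecaster could see. It had no number of the calculation in hand. What it had were the two structures, the bonds that change, the level and the medium. I write the step down as drawn: `N#CC[N:1]=[N+:5]=[N-:3].c1cc([C:8]#[CH:7])co1>>N#CC[n:1]1[n:5][n:3][c:8](-c2ccoc2)[cH:7]1`.

As drawn, from left to right, this step is a 1,3-dipolar cycloaddition of an azide to an alkyne.

Partner A is `N#CC[N:1]=[N+:5]=[N-:3]`, which bears N1, N3 and N5, and partner B is `[CH:7]#[C:8]c1ccoc1`, which bears C7 and C8. I read the atoms off the drawing. N1 carries the cyanomethyl group. N3 stands at the open end of the nitrogen chain, and N5 sits between N1 and N3. C7 carries a hydrogen. C8 carries the furan ring. Two bonds must form: N1-C7 and N3-C8. The product holds a new five-membered ring with three nitrogens in it.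

Now I retell the forecast. The forecaster reasoned that the cyanomethyl group would withdraw electrons from the azide and that the furan ring would donate to the alkyne. It reasoned that the alkyne's occupied orbital should then interact with the azide's empty orbital. That empty orbital should have its largest coefficient on N3. So N3-C8 should be the more developed bond. Both forming bonds were expected at typical lengths for a nitrogen-carbon bond in the making, with N3-C8 a little shorter than N1-C7. The forecaster argued that both partners would lose delocalization as they bend toward the ring, and that the straight alkyne would have to distort. The forecaster pictured a sluggish reaction on account of that bending. The forecaster reasoned that the new bonds would still be far from final and the distortion already appreciable, and it concluded that the transition state would be central.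

I put the forecast aside and turn to the calculation. I check the saddle point: it has a single imaginary frequency of 399i cm-1. One convention comes next: unless the sentence names something else, read every energy as electronic energy at ωB97M-V/def2-TZVP on geometries from B3LYP-D3(BJ)/def2-SVP in the gas phase and every barrier as measured from the complex of the two partners.

What do the two partners pay to reach the saddle point? The 17.4 kcal/mol of electronic energy to distort partner A, the 8.4 kcal/mol of electronic energy to distort partner B and the electronic interaction energy of -12.6 kcal/mol between them add up to the barrier of 13.2 kcal/mol in electronic energy above the separated molecules at B3LYP-D3(BJ)/def2-SVP in the gas phase. I go on to the number that answers the forecast. Counted from the complex, the climb comes out as a 22.5 kcal/mol barrier above the complex of the two partners, in electronic energy at ωB97M-V/def2-TZVP//B3LYP-D3(BJ)/def2-SVP in the gas phase. The blind forecast of 18.0 kcal/mol for the barrier in electronic energy above the complex of the two partners at ωB97M-V/def2-TZVP//B3LYP-D3(BJ)/def2-SVP in the gas phase came out 4.5 kcal/mol too low. The whole step comes with a reaction energy of -70.4 kcal/mol between the minima at the two ends of the path, in electronic energy at ωB97M-V/def2-TZVP//B3LYP-D3(BJ)/def2-SVP in the gas phase.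

I move on to the geometry and take one bond at a time. The optimised saddle point has N1-C7 at 2.19 Å at the transition state. The forecast of 2.30 Å for N1-C7 came out 0.11 Å too long, which counts as a hit. Next comes N3-C8 at 2.24 Å. The forecast of 2.22 Å for N3-C8 came out 0.02 Å too short, which counts as a hit. I set the two side by side: N3-C8 at the transition state, 2.24 Å, is longer than N1-C7, 2.19 Å. For scale, the far end of the reaction shows N1-C7 at 1.36 Å at the product end of the path and N3-C8 at 1.37 Å.

Lengths alone leave me one step short, so I need a second yardstick. Here it is: by bond order is meant the Wiberg bond order in the IAO basis, by charge the IAO charge, at B3LYP-D3(BJ)/def2-SVP. The saddle point has N1-C7 with a bond order of 0.27 at the transition state and N3-C8 with a bond order of 0.27. Two bonds of the old skeleton stand beside them, N5-N3 with a bond order of 2.16 and C7-C8 with a bond order of 2.48. I want the motion as well. Along the path N1-C7 and N3-C8 change together. Along the path the bonds change in one stage. One last question remains: where on the path does the saddle point stand? On average the two forming bonds stand at 21% of their change in bond order at the transition state. The blind forecast that the transition state would be central does not hold: this is an early transition state.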